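What the forecaster could see was the reaction as drawn, `[H]/N=[CH:8]\[CH2:6][CH:9](O)[OH:4]>>O[CH:9]=[CH2:6].[H]/N=[CH:8]\[OH:4]`, the bonds that change, and the setting of the calculation; what it could not see was any number that the calculation produced. The drawing itself is plain to read. In the reactant `[H]/N=[CH:8]\[CH2:6][CH:9](O)[OH:4]` the imine carbon C8 is bonded to the methylene carbon C6, and C6 is bonded to C9, which bears two hydroxyl groups, one of them with O4. On the product side stand two molecules, `[CH2:6]=[CH:9]O` and `[H]/N=[CH:8]\[OH:4]`. Between the two pictures C8-O4 forms, C6-C8 breaks and C9-O4 breaks, and C9-C6 rises to a double bond. The four reacting atoms C8, C6, C9 and O4 make up a ring of four atoms at the transition state.

The forecaster reasoned that the imine nitrogen would make C8 open to attack by O4. It reasoned also that the second hydroxyl group on C9 should help C9 to give up O4. Even so, the forecaster argued that a four-membered arrangement would force poor orbital overlap, and that two sigma bonds would be partly broken against only one partly made. The forecaster concluded that a four-centre process of this kind should carry a high barrier in the gas phase even with such help. The forecaster judged the exchange of bonds to be close to balanced in energy, and it reasoned that the transition state should therefore be central. It expected the breaking C6-C8 bond and the forming C8-O4 bond to stand at alike, partial lengths, with the forming bond guessed as the slightly shorter of the two.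

The geometry comes before the energies. The saddle point of the calculation shows C8-O4 at 1.68 Å and C6-C8 at 1.68 Å and C9-O4 at 2.06 Å at the transition state. Lengths alone leave open how much of each bond remains, and for that a convention is needed: the bond orders are of Wiberg's kind, in the IAO basis and the charges are IAO charges, at B3LYP-D3(BJ)/def2-SVP on the data set's geometries. On how far each bond has come: C8-O4 has made 53% of its change in bond order at the transition state, and C6-C8 has made 26% of its change in bond order. For the third bond, C9-O4 has made 68% of its change in bond order. Over the set, the three forming and breaking bonds have made 49% of their change in bond order on average. The carbon-carbon bond of the emerging enol shows a C9-C6 bond order of 1.17.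

For the energies a convention is needed as well: the level is B3LYP-D3/TZVP in the gas phase and the energies are given in electronic energy, unless something else is named; a barrier is counted from the reactant as the data set optimised it on its own. The energies are the RGD1 data set's own, at B3LYP-D3/TZVP; the set assigned the saddle point to this reaction with a trained classifier and reports no path followed from it at a DFT level; bond orders and charges are ours, at B3LYP-D3(BJ)/def2-SVP on the data set's geometries. The calculation gives a 68.3 kcal/mol barrier in electronic energy at B3LYP-D3/TZVP in the gas phase (above the reactant as the data set optimised it on its own). Between the two sides it gives a reaction energy of 17.5 kcal/mol in electronic energy at B3LYP-D3/TZVP in the gas phase (between the molecules of the two sides, each as the data set optimised it on its own). At this level, and counted this way, the calculation puts the reaction further uphill than the near balance that the forecaster expected. For the back reaction it gives a reverse barrier of 50.8 kcal/mol in electronic energy at B3LYP-D3/TZVP in the gas phase (above the separate products, each as the data set optimised it on its own).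

The verdicts can now be taken item by item. On the height of the barrier, the blind forecast of 52.0 kcal/mol for the barrier in electronic energy at B3LYP-D3/TZVP in the gas phase (above the reactant as the data set optimised it on its own) came out 16.3 kcal/mol too low. On the look of the saddle point, the blind forecast that the transition state would be central holds: this is a central transition state. On the forming bond, the blind forecast of 1.95 Å for C8-O4 at the transition state came out 0.27 Å too long. On the breaking carbon-carbon bond, the forecast of 2.05 Å for C6-C8 came out 0.37 Å too long.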